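Which bonds have to be made, and which broken, in `C1CC[CH:6]=[N+:3]([O-:5])C1.C[N:9]=[CH2:8]>>C[N:9]1[C@H:6]2CCCC[N:3]2[O:5][CH2:8]1`? As drawn, from left to right, this step is a 1,3-dipolar cycloaddition of a nitrone to an imine. Two bonds have to be made: C6-N9 and O5-C8. And what has to be broken? No atom leaves its partner here: C6-N3 drops to a single bond, and N9-C8 drops to a single bond as well. What are the molecules on the left? The nitrone `[O-:5][N+:3]1=[CH:6]CCCC1` is a ring of six atoms, made of N3, C6 and four methylene carbons. C6 carries one hydrogen and stands double-bonded to N3. You will see a formal positive charge on N3 and a formal negative charge on O5, which is bonded to N3 outside the ring. The imine `[CH2:8]=[N:9]C` has three heavy atoms: C8 as a methylene end, double-bonded to N9, and a methyl group on N9. And on the right? The product `C[N:9]1[CH2:8][O:5][N:3]2CCCC[C@H:6]12` carries no formal charges. It has two rings that share C6-N3: the six-membered ring of the nitrone and a new ring of five atoms, N9, C6, N3, O5 and C8. What happens at C6? It becomes a stereocentre, bonded to N3, N9, a ring carbon and its hydrogen, and the drawing gives it one configuration. All energies are electronic energies in the gas phase; only the level of the energy changes: the geometries are those of B3LYP-D3(BJ)/def2-SVP; reaction energies are differences between the separate, relaxed molecules of the two sides. This step's reaction energy is -25.4 kcal/mol at B3LYP-D3(BJ)/def2-SVP and -17.7 kcal/mol at B3LYP-D3(BJ)/def2-TZVP; the shift is +7.7 kcal/mol. For this class (73 counted steps), the same change of level shifts the reaction energy by +7.7 kcal/mol in the median, by +6.9 kcal/mol to +9.6 kcal/mol in eight of ten; among those counted, this step lies inside that span. On a further step of the class, the reaction energy at B3LYP-D3(BJ)/def2-TZVP is estimated as the one at B3LYP-D3(BJ)/def2-SVP plus 7.7 kcal/mol, usually to within 1.9 kcal/mol (how far the span above reaches from its median); such a margin covers the move from one level to the other and says nothing of the error left at the second. Worked on this step, -25.4 kcal/mol plus 7.7 kcal/mol makes -17.7 kcal/mol: the value at B3LYP-D3(BJ)/def2-TZVP, to the tenth.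

How often such an estimate holds was counted on some computed cases of the class; for further cases it may hold less often.

With the geometries unchanged, a better level, ωB97M-V/def2-TZVP, gives this step a reaction energy of -28.9 kcal/mol.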